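What happens in this step, `COCc1cc[c:5]([N+:1]#[C-:6])cc1>>COCc1cc[c:5]([C:6]#[N:1])cc1`, and how far does its barrier shift between two kinds of calculation?

The bonds to make and break are these: C5-C6 forms, and C5-N1 breaks. As drawn, from left to right, this step is a rearrangement of an isocyanide to a nitrile.

Look at the reactant, `COCc1cc[c:5]([N+:1]#[C-:6])cc1`. It has a six-membered benzene ring, and C5 is one of the ring's carbons. C5 carries a nitrogen, N1, and this nitrogen is joined by a triple bond to a terminal carbon, C6. As drawn, N1 bears a formal positive charge and C6 a formal negative charge, and the group on the ring is neutral overall. C6 has no other neighbour, and the ring is attached to this two-atom group through N1 alone.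

Across the ring from C5, on the para carbon, stands the methoxymethyl group: a methylene joined to the ring, then an oxygen, then a methyl group. The other four ring carbons each carry one hydrogen. The bonds of the methoxymethyl group and the ring hydrogens are drawn the same on both sides of the arrow.

Three atoms are in play: C5, N1 and C6. The link between N1 and C6 is a triple bond on both sides of the arrow, and the two-atom group stays intact while the ring carbon changes its neighbour within it.

In the product, `COCc1cc[c:5]([C:6]#[N:1])cc1`, the new bond joins C5 to C6. C6 now bears the ring carbon and the triple bond to N1, N1 is the terminal atom, and the formal charges are gone.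

Both barriers are electronic energies in the gas phase, counted from the reactant at its lowest located minimum, on geometries from B3LYP-D3(BJ)/def2-SVP. The barrier of this step: 41.8 kcal/mol at B3LYP/def2-SVP; 42.0 kcal/mol at B3LYP-D3(BJ)/def2-SVP; the move, +0.2 kcal/mol. Over 192 steps of the class, computed alike, that change has a median of +0.2 kcal/mol; its middle eight tenths run from -0.1 kcal/mol to +0.4 kcal/mol: this step lies inside that span. A small median move, +0.2 kcal/mol: on a next step of this class computed alike allow for 0.3 kcal/mol around the barrier at B3LYP/def2-SVP with the median added: so near the sum came to the barrier at B3LYP-D3(BJ)/def2-SVP in eight of ten or more of these steps. Tried on this step: 42.0 kcal/mol expected, 42.0 kcal/mol found at B3LYP-D3(BJ)/def2-SVP: off by 0.0 kcal/mol, inside the allowance.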